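Reading the drawing for what sits on each reacting atom: `Clc1ccc(/[CH:7]=[S+:6]/[O-:5])cc1.CC[C:3]#[CH:2]>>CC[C:3]1=[CH:2][C@@H:7](c2ccc(Cl)cc2)[S:6][O:5]1`. On the left, C7 carries a hydrogen and the chlorophenyl ring, with the chlorine opposite the ring carbon joined to C7. C7 is double-bonded to S6, which bears a formal positive charge, and S6 holds O5, which bears a formal negative charge. On the alkyne, C2 carries a hydrogen and C3 carries the ethyl group. Two bonds form, C7-C2 and O5-C3, and the product closes a ring through C7, S6, O5, C3 and C2. C7-S6 drops to a single bond, and C2-C3 is drawn triple on the left and double on the right. The step drawn here, read from left to right, is a 1,3-dipolar cycloaddition of a sulfine (a thiocarbonyl oxide) to an alkyne. At the saddle point the reacting atoms form a ring of five atoms.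

A chemist planning this step has two plain questions. How high is the barrier to making those two bonds? And how far apart do the figures for that barrier and for the reaction energy lie from one level of theory to another?

The saddle point and the minima on both sides were optimised at B3LYP-D3(BJ)/def2-SVP, and every other level here is a single point on those geometries. The level is B3LYP-D3(BJ)/def2-SVP in the gas phase and the energies are given in electronic energy, unless something else is named; a barrier is counted from the separated molecules. For this step the calculation has a barrier in electronic energy above the separated molecules at B3LYP-D3(BJ)/def2-SVP in the gas phase that comes to 9.1 kcal/mol. Alongside it comes a -63.3 kcal/mol reaction energy in electronic energy between the separate, relaxed molecules of the two sides at B3LYP-D3(BJ)/def2-SVP in the gas phase.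

Now the single points, taken one name after another, beginning with the family of the geometry's own level. The first gives a barrier in electronic energy above the separated molecules at B3LYP/def2-SVP//B3LYP-D3(BJ)/def2-SVP in the gas phase that comes to 16.0 kcal/mol. With it goes a -56.3 kcal/mol reaction energy in electronic energy between the separate, relaxed molecules of the two sides at B3LYP/def2-SVP//B3LYP-D3(BJ)/def2-SVP in the gas phase. Set against the starting level, going from B3LYP-D3(BJ)/def2-SVP to B3LYP/def2-SVP//B3LYP-D3(BJ)/def2-SVP, in electronic energy in the gas phase, raises the barrier, counted from the separated molecules, by 6.9 kcal/mol.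

The next basis set in that family brings a barrier in electronic energy above the separated molecules at B3LYP/6-31G(d)//B3LYP-D3(BJ)/def2-SVP in the gas phase that comes to 15.4 kcal/mol. The two sides of the reaction then stand at a -55.3 kcal/mol reaction energy in electronic energy between the separate, relaxed molecules of the two sides at B3LYP/6-31G(d)//B3LYP-D3(BJ)/def2-SVP in the gas phase. Once again against the starting level, going from B3LYP-D3(BJ)/def2-SVP to B3LYP/6-31G(d)//B3LYP-D3(BJ)/def2-SVP, in electronic energy in the gas phase, raises the barrier, counted from the separated molecules, by 6.4 kcal/mol.

What does the next family of levels say? Its first entry has a barrier in electronic energy above the separated molecules at M06-2X/6-31G(d)//B3LYP-D3(BJ)/def2-SVP in the gas phase that comes to 11.6 kcal/mol. Paired with that is a -68.6 kcal/mol reaction energy in electronic energy between the separate, relaxed molecules of the two sides at M06-2X/6-31G(d)//B3LYP-D3(BJ)/def2-SVP in the gas phase. As a shift, going from B3LYP-D3(BJ)/def2-SVP to M06-2X/6-31G(d)//B3LYP-D3(BJ)/def2-SVP, in electronic energy in the gas phase, raises the barrier, counted from the separated molecules, by 2.5 kcal/mol.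

Its second entry has a barrier in electronic energy above the separated molecules at M06-2X/6-311+G(d,p)//B3LYP-D3(BJ)/def2-SVP in the gas phase that comes to 13.3 kcal/mol. Paired with that is a -62.8 kcal/mol reaction energy in electronic energy between the separate, relaxed molecules of the two sides at M06-2X/6-311+G(d,p)//B3LYP-D3(BJ)/def2-SVP in the gas phase. As a shift, going from B3LYP-D3(BJ)/def2-SVP to M06-2X/6-311+G(d,p)//B3LYP-D3(BJ)/def2-SVP, in electronic energy in the gas phase, raises the barrier, counted from the separated molecules, by 4.2 kcal/mol.

One family remains. Here the step shows a barrier in electronic energy above the separated molecules at PBE0-D3(BJ)/def2-TZVP//B3LYP-D3(BJ)/def2-SVP in the gas phase that comes to 14.6 kcal/mol. Next to it stands a -54.5 kcal/mol reaction energy in electronic energy between the separate, relaxed molecules of the two sides at PBE0-D3(BJ)/def2-TZVP//B3LYP-D3(BJ)/def2-SVP in the gas phase. The final shift of the series: going from B3LYP-D3(BJ)/def2-SVP to PBE0-D3(BJ)/def2-TZVP//B3LYP-D3(BJ)/def2-SVP, in electronic energy in the gas phase, raises the barrier, counted from the separated molecules, by 5.5 kcal/mol. Outside that comparison, ωB97M-V/def2-TZVP, which benchmarks usually find more accurate, gives this step a barrier of 17.8 kcal/mol and a reaction energy of -53.9 kcal/mol on the same geometries.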